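Student: What happens to the atoms of this molecule in this step, and how high is its barrier?

Tutor: Take the groups at the reacting atoms from the drawing: `CO[C:6](=[S:7])[O:3][c:4]1ccc(-c2ccccc2)cc1>>CO[C:6]([S:7][c:4]1ccc(-c2ccccc2)cc1)=[O:3]`. The step drawn here, read from left to right, is a 1,3 shift of an aryl group from oxygen to sulfur in O-aryl thiono compounds. The reactant is `CO[C:6](=[S:7])[O:3][c:4]1ccc(-c2ccccc2)cc1`. Its central carbon, C6, carries three things: a methoxy group, a double bond to the sulfur S7, and a single bond to the oxygen O3. O3 links C6 to C4, and C4 is a carbon of a benzene ring. At the ring carbon opposite C4 stands a phenyl ring. S7 has C6 as its one neighbour, and it is the end of a chain of three atoms, O3, C6 and S7, with C4 attached at the other end. C4 carries no hydrogen: its neighbours are O3 and two ring carbons. Both drawn changes take place at this one ring carbon. C4-O3 breaks, and C4-S7 forms. Within the chain, O3-C6 rises to a double bond and C6-S7 drops to a single bond. The product is `CO[C:6](=[O:3])[S:7][c:4]1ccc(-c2ccccc2)cc1`: S7 now bridges C6 and C4, and O3 is a carbonyl oxygen on C6.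

Both barriers are electronic energies in the gas phase, counted from the reactant at its lowest located minimum, on geometries from B3LYP-D3(BJ)/def2-SVP. At B3LYP-D3(BJ)/def2-SVP this step's barrier is 43.9 kcal/mol, at ωB97M-V/def2-TZVP 45.5 kcal/mol: a move by +1.6 kcal/mol. Eight of ten of the 253 steps of its class computed alike show a move between +1.0 kcal/mol and +2.2 kcal/mol, with a median of +1.6 kcal/mol: this step lies inside that span. For a next step computed alike expect the barrier at ωB97M-V/def2-TZVP within 0.6 kcal/mol of its barrier at B3LYP-D3(BJ)/def2-SVP plus the class's median: it held in eight of ten or more of these steps. Two distances for this step: 1.6 kcal/mol between its barriers at B3LYP-D3(BJ)/def2-SVP and at ωB97M-V/def2-TZVP as they stand, 0.0 kcal/mol once the median is added (45.5 kcal/mol): the latter is within the allowance. This step belongs to the 253 steps counted.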